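Read as drawn, the reaction `COC(=O)[C:2]1=[C:10](OC(C)C)[N:4](C)[C:5](=[O:1])[C:3]1=[O:6]>>COC(=O)[C:2](/[C:10](OC(C)C)=[N:4]/C)=[C:3]=[O:6].[C-:5]#[O+:1]` has a methyl ester group on C2, an isopropoxy group on C10 and a methyl group on N4, while C5 and C3 are adjacent carbonyl carbons, bearing O1 and O6 respectively. The step drawn here, read from left to right, is a loss of carbon monoxide from a pyrrole-2,3-dione to an imidoylketene. The reactant `COC(=O)[C:2]1=[C:10](OC(C)C)[N:4](C)[C:5](=[O:1])[C:3]1=[O:6]` holds one five-membered ring, made up of C2, C10, N4, C5 and C3. Within that ring, C2 and C10 share a double bond, and C10 also carries the isopropoxy oxygen and N4. N4 is an amide nitrogen, bonded to C10, to C5 and to its methyl group. C5 stands between N4 and C3 and carries only O1 beyond them. C3 stands between C5 and C2, and C2 carries the ester carbon in addition to its two ring neighbours. No ring atom bears a hydrogen.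

Two bonds break, N4-C5 and C5-C3. Both belong to C5, so this carbon leaves the ring, taking O1 with it. C5-O1 rises to a triple bond in the departing molecule `[C-]#[O+]`. In the same step, N4-C10 rises to a double bond, C2-C10 drops to a single bond, and C3-C2 rises to a double bond. The open-chain product `C/[N:4]=[C:10](\OC(C)C)[C:2](=[C:3]=[O:6])C(=O)OC` has no ring: its new features are the imine at C10 and N4 and the ketene at C2, C3 and O6.

Both barriers are electronic energies in the gas phase, counted from the reactant at its lowest located minimum, on geometries from B3LYP-D3(BJ)/def2-SVP. This step's barrier is 47.7 kcal/mol at B3LYP/def2-SVP and 47.0 kcal/mol at B3LYP-D3(BJ)/def2-SVP: it moves by -0.7 kcal/mol. The 125 steps of its class computed alike show -0.6 kcal/mol in the median for that change, eight of ten between -1.1 kcal/mol and -0.2 kcal/mol: this step lies inside that span. A next step of this class computed alike: its barrier at B3LYP/def2-SVP plus the class's median, give or take 0.5 kcal/mol, is what to expect at B3LYP-D3(BJ)/def2-SVP: it held in eight of ten or more of these steps. For this step the sum is 47.1 kcal/mol and the barrier at B3LYP-D3(BJ)/def2-SVP 47.0 kcal/mol: 0.1 kcal/mol apart, within the allowance; with nothing added the two barriers lie 0.7 kcal/mol apart; this step is one of the 125 steps counted.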